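Reading `Fc1cccc([CH2:9][OH:5])c1.C/[CH:4]=[N:3]/C>>Fc1cccc([CH:9]=[O:5])c1.C[CH2:4][NH:3]C` for the bonds to make and break: H9-C4 and H5-N3 form, H9-C9 and O5-H5 break. As drawn, from left to right, this step is an uncatalysed transfer of two hydrogens from an alcohol to an imine.

The alcohol is `[OH:5][CH2:9]c1cccc(F)c1`: a six-membered benzene ring with a fluorine on one ring carbon and, meta to it, the side carbon C9. C9 carries the ring, O5, H9 and one further hydrogen that has no label; O5 carries C9 and H5. The ring atoms and the fluorine belong to none of the changing bonds. The imine is `C/[CH:4]=[N:3]/C`: C4 carries a methyl group, one hydrogen with no label and the double bond to N3; N3 carries a second methyl group and that double bond, and it has no hydrogen on it. Both molecules are neutral as drawn, and neither side of the arrow carries a formal charge.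

Pairing the labels: the alcohol gives up two hydrogens from two neighbouring atoms, H9 from C9 and H5 from O5. The imine takes one at each end of its double bond, the former H9 on C4 and the former H5 on N3. Carbon and oxygen of one molecule, carbon and nitrogen of the other: between these heavy atoms of the two molecules, no bond forms or breaks.

New in the products: C9-O5 rises to a double bond, giving the aldehyde `[O:5]=[CH:9]c1cccc(F)c1`, with C9 bearing the ring, its unnamed hydrogen and O5, and O5 bearing no hydrogen. C4-N3 drops to a single bond, giving the amine `C[CH2:4][NH:3]C`, with C4 a methylene between its methyl group and N3, holding H9, and N3 bearing the former H5 beside its methyl group.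

In this class two molecules meet at the saddle point; level, geometries and harmonic frequencies: B3LYP-D3(BJ)/def2-SVP, gas phase; both barriers count from the separated molecules. The energy that vibrations keep at absolute zero, the zero-point energy, differs between starting point and saddle point: that difference is added. 15.7 kcal/mol in electronic energy, 14.0 kcal/mol with zero-point energy: a correction of -1.7 kcal/mol. 76 reactions counted for the class: a median correction of -1.3 kcal/mol, four in five between -2.0 kcal/mol and -0.7 kcal/mol. For a further reaction of the class: its electronic barrier less 1.3 kcal/mol, margin 0.7 kcal/mol: enough in at least four of five counted reactions. 15.7 kcal/mol less 1.3 kcal/mol leaves 14.4 kcal/mol; computed: 14.0 kcal/mol; the gap, 0.4 kcal/mol, lies inside the margin. This step's electronic barrier is better taken from ωB97M-V/def2-TZVP, which on the same geometries gives 26.3 kcal/mol.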